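Two bonds have to be made and one broken in the labelled reaction `CO[B:7](OC)[CH2:5][C:2]#[CH:4].CC(C)(F)[CH:1]=[O:8]>>CO[B:7](OC)[O:8][C@H:1](C(C)(C)F)[CH:4]=[C:2]=[CH2:5]`: C4-C1 forms, B7-O8 forms, and C5-B7 breaks. As drawn, from left to right, this step is a propargylboration of an aldehyde, in which the far end of the triple bond takes the carbonyl carbon over a ring of six. Two molecules stand on the left. The boron compound carries two methoxy groups on B7, and its third substituent is the methylene carbon C5, which is joined to C2; C2 shares the triple bond with the terminal carbon C4, which bears one hydrogen. The second molecule is an aldehyde: C1 bears one hydrogen and is double-bonded to O8, and its remaining neighbour is a carbon bearing one fluorine and two methyl groups. A single molecule stands on the right. C2-C5 rises to a double bond, C4-C2 is double where it was triple, and O8-C1 drops to a single bond. The product holds an allene, with C4, C2 and C5 in a row and C5 as a methylene end. C1 is a stereocentre as drawn, and it carries one hydrogen, O8, C4 and the fluorinated carbon. B7 is bound to three oxygen atoms: O8 and those of the two methoxy groups. Only the level of the energy changes: the geometries are those of B3LYP-D3(BJ)/def2-SVP; the energies are electronic, in the gas phase; by reaction energy is meant the difference between the separate, relaxed molecules of the two sides. This step's reaction energy is -48.7 kcal/mol at M06-2X/def2-TZVP and -47.0 kcal/mol at ωB97M-V/def2-TZVP; the shift is +1.7 kcal/mol. Over 34 counted steps of this class, the shift has its median at +1.7 kcal/mol; +1.4 kcal/mol to +2.3 kcal/mol holds eight of ten; among those counted, this step lies inside that span. As to a further step of the class, add 1.7 kcal/mol to the value at M06-2X/def2-TZVP, and the result estimates its reaction energy at ωB97M-V/def2-TZVP, usually to within 0.6 kcal/mol, that span's farthest reach from its median; that margin is on the change of level alone. Worked on this step, -48.7 kcal/mol plus 1.7 kcal/mol makes -47.0 kcal/mol: the value at ωB97M-V/def2-TZVP, to the tenth.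

How often such an estimate holds was counted on some computed cases of the class; for further cases it may hold less often.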